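Reading the drawing: `c1(nc(N2CC[C@H](N3[C@@H](C)CCC3)C2)c[c:7]c1N(C[CH:2]=[CH2:6])C(c1ccccc1)=O)C>>c1(ccccc1)C(N1c2[c:7](cc(nc2C)N2CC[C@H](N3[C@@H](C)CCC3)C2)[CH2:6][CH:2]C1)=O`. C7 is a pyridine ring carbon with an open valence, and the ring carbon beside it carries the amide nitrogen. That nitrogen bears a benzoyl group and an allyl group. C6 is the terminal methylene of the allyl group, and C2 is the inner alkene carbon. A methyl group sits on the ring carbon at the other side of the amide-bearing carbon. C6-C7 forms, and C6-C2 turns into a single bond, which leaves the open valence on C2.

The change drawn is an attack of an aryl radical on an allyl group that makes a six-membered ring.

The forecaster reasoned that a carbon-carbon sigma bond replaces a pi bond and that an unstabilized aryl radical becomes an alkyl radical. It concluded that the step should be strongly exothermic. It expected an early transition state with a long forming bond. The forecaster judged an unsubstituted terminal carbon easy to attack. It reasoned that the tether would have to bend at some cost. Freezing the rotations about the nitrogen-allyl and allyl carbon-carbon bonds should add to the barrier in free energy.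

Now the geometry. The alkene carbons show C6-C2 measuring 1.32 Å at the path's start. The calculation gives C6-C7 of length 2.33 Å at the transition state alongside C6-C2 measuring 1.35 Å at the transition state. The guess of 2.30 Å for C6-C7 turned out 0.03 Å too short. The ring-closed structure has C6-C7 measuring 1.51 Å in the path's last minimum and C6-C2 measuring 1.49 Å at the product end.

For the energies, the measure is gas-phase free energy (298 K and 1 atm, low modes treated after Grimme), from the starting minimum. The source of coordinates and energies is OrbMol v2, a neural network potential. The ring closure has a 5.5 kcal/mol barrier. The blind guess of 8.0 kcal/mol for the barrier turned out 2.5 kcal/mol too high. Last comes a -36.8 kcal/mol reaction energy from one end of the path to the other. The path was traced from one initial conformer. The potential imitates ωB97M-V with def2-TZVPD.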